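`C/[C:2](N)=[C:3](\C)[CH2:4][CH:1]=O`

Reading the drawing: C2 carries a methyl and an amino group, C3 carries a methyl, and C4 is a methylene between C3 and the aldehyde carbon C1: `C/[C:2](N)=[C:3](\C)[CH2:4][CH:1]=O>>C[C:2](N)([CH:1]=O)[C:3](C)=[CH2:4]`.

A class here gathers steps in which the same bonds change; in this step a carbon-carbon bond forms, a carbon-carbon bond breaks, a carbon-carbon single bond becomes a double bond and a carbon-carbon double bond becomes a single bond; its fellow members are steps that start from one molecule, from two public data sets, recomputed here. For the class it counts which bonds change and which of them share an atom, nothing else in the molecule; no member has more than 10 non-hydrogen atoms.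

The double bond of the reactant is C2-C3, and neither of its carbons bears a hydrogen. The amino nitrogen stands directly on that double bond, and the aldehyde group stands on C4, next to it. C1 has one hydrogen, its carbonyl oxygen, and C4 as its only carbon neighbour. In this step C1 changes its carbon partner: C4-C1 breaks and C2-C1 forms. C3 is bonded to both C2 and C4: C2-C3 drops to a single bond and C4-C3 rises to a double bond. At the saddle point the reacting atoms C1, C2, C3 and C4 form a ring of four atoms. New in the product are the bond from C2 to the aldehyde carbon and the double bond from C3 to C4: C2 is now a quaternary carbon bearing methyl, amino, the aldehyde group and C3, and C4 is a terminal methylene.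

B3LYP-D3(BJ)/def2-SVP, gas phase, for energies, geometries and harmonic frequencies alike; in this class one molecule passes through the saddle point, and both barriers count from the minimum at the reactant end of the path. The energy that vibrations keep at absolute zero, the zero-point energy, differs between starting point and saddle point: that difference is added to the electronic barrier. The electronic barrier of this step, 50.0 kcal/mol, becomes 48.0 kcal/mol with zero-point energy: the correction amounts to -2.0 kcal/mol. 812 steps counted for the class: a median correction of -2.6 kcal/mol, four in five between -3.5 kcal/mol and -1.4 kcal/mol; this step's correction lies inside that range. A margin of 1.2 kcal/mol around the electronic barrier less 2.6 kcal/mol took in at least four in five of these steps: keep it for a further step. Here: 47.4 kcal/mol with the median correction, 48.0 kcal/mol by the calculation: 0.6 kcal/mol apart, inside the margin.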